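The step is drawn as `N(c1ccc(c(c1)Cl)Cl)C(=O)N(c1[c:6]csc1C(=O)OC)C[CH:4]=[CH2:7]>>C(=O)(N1c2[c:6]([C@@H:4]([CH2:7])C1)csc2C(=O)OC)Nc1ccc(Cl)c(Cl)c1`. C6 is a carbon of the thiophene ring and bears no hydrogen. One ring neighbour of C6 carries a hydrogen; the other carries a nitrogen, and the next ring carbon beyond that holds the methyl ester group. The nitrogen has two further groups: a carbonyl group, linked through a second nitrogen to a dichlorophenyl ring, and an allyl group. In the allyl group a methylene joins the nitrogen to C4, and C4 is double-bonded to the terminal C7.

As drawn, the step is a five-membered ring closure by an aryl radical on an allyl group.

Which bonds have to change? C4-C6 forms, and C7-C4 becomes a single bond. The drawn product carries its radical on C7, and the drawing shows no bond breaking.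

How close are C4 and C6 at the transition state? The optimised structure has C4-C6 of length 2.26 Å at the saddle, set beside C4-C6 of length 1.51 Å at the end of the path.

What does the double bond look like in these pictures? The calculation yields C7-C4 measuring 1.32 Å at the reactant end, C7-C4 measuring 1.35 Å at the saddle point and C7-C4 measuring 1.48 Å at the path's end.

How high is the barrier to this ring closure? The origin of both geometries and energies is OrbMol v2, which is a neural network potential. For all that comes next, gas-phase electronic energy is meant, measured from the minimum at the start of the path. The closure has a barrier that comes to 3.0 kcal/mol. The path began from one starting conformer.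

And what separates the product from the reactant in energy? The step comes with a -32.5 kcal/mol reaction energy from the first minimum to the last. The potential stands in for ωB97M-V with def2-TZVPD.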